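Which groups sit on the reacting atoms? Read them off the drawing: `COC(=O)[C:6]1=[CH:1][CH:4]=[CH:7][C:2](C)(C)[S:3]1>>COC(=O)[C:6](/[CH:1]=[CH:4]\[CH:7]=[C:2](C)C)=[S:3]`. The step drawn here, read from left to right, is a six-electron ring opening of a 2H-thiopyran, in which the bond from sulfur to the saturated ring carbon breaks, to an open-chain thiocarbonyl compound with a cis middle double bond.

Start with the left side, and you meet a ring of six atoms, one sulfur and five carbons, with two carbon-carbon double bonds in it. What does C2 carry? Two methyl groups, and those make it the saturated ring carbon, joined to S3 by a single bond. S3 carries no group of its own, and its second ring bond runs to C6. What sits on C6? The methyl ester group, on a carbon that is drawn double-bonded to C1. C1, C4 and C7 each bear one hydrogen.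

Now the right side. You have no ring here: an open chain runs from C6 through C1, C4 and C7 to C2, and S3 hangs on C6 alone. Which bond is gone? S3-C2 breaks, and it is the only drawn bond between two atoms that has no successor on the right. Which bonds are new? Look at the drawn double bonds. S3-C6 rises to a double bond, which gives the thiocarbonyl group. C2-C7 rises to a double bond, and so does C4-C1. C7-C4 drops to a single bond, and C1-C6 drops to a single bond.

In this class one molecule becomes another; each reaction energy is the difference between the reactant and the product, each at its lowest located minimum: what the product side has, less what the reactant side has; a single level serves throughout, B3LYP-D3(BJ)/def2-SVP in the gas phase, for geometries and harmonic frequencies too; free energies are for ideal gases at 298.15 K, each species at 1 atm. For this step the calculation gives a reaction energy of 16.7 kcal/mol in electronic energy and of 12.6 kcal/mol in free energy: its correction is -4.1 kcal/mol. Over all 14,077 computed steps in which one molecule becomes another, whatever their class, none larger than 26 non-hydrogen atoms, around a median of 0.0 kcal/mol, four in five of the corrections lie from -1.7 kcal/mol to +2.8 kcal/mol; for a step whose class is not counted, that gives: the electronic reaction energy as it stands, margin 2.8 kcal/mol. The 290 steps counted for this class have their median correction at -2.8 kcal/mol, and four in five of the corrections lie between -3.5 kcal/mol and -2.0 kcal/mol; the step told here stands under that range. With the class known, take 2.8 kcal/mol off a further step's electronic reaction energy to get the one in free energy, with a margin of 0.8 kcal/mol, that range's farthest reach from its median; neither margin says how accurate a reaction energy is at this level: each measures the spread of the correction. On this step the coarser rule adds nothing: 16.7 kcal/mol against 12.6 kcal/mol computed, 4.1 kcal/mol apart, outside the coarser rule's margin of 2.8 kcal/mol. Worked with the class's median, 16.7 kcal/mol less 2.8 kcal/mol comes to 13.9 kcal/mol, 1.3 kcal/mol from the computed 12.6 kcal/mol, outside the class's margin of 0.8 kcal/mol; on this step the class's rule is the closer of the two. On the same geometries the more reliable ωB97M-V/def2-TZVP gives this step an electronic reaction energy of +23.9 kcal/mol.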